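Which bonds have to be made and broken in the step `C[S@+:8]([CH2-:3])[CH2:5][CH2:6]c1ccccc1F>>C[S:8][CH3:3].Fc1ccccc1[CH:6]=[CH2:5]`, and what stands at each reacting atom on either side?

H6-C3 has to form, while H6-C6 and C5-S8 have to break. As drawn, from left to right, this step is an alpha',beta elimination of a free sulfonium ylide over five centres, the ylide carbon taking the beta hydrogen, giving an alkene and a sulfide.

The reactant, `C[S@+:8]([CH2-:3])[CH2:5][CH2:6]c1ccccc1F`, is neutral overall, with a formal positive charge on S8 and a formal negative charge on C3. S8 carries three carbon groups: a methyl group, the methylene C3 and the methylene C5, and the drawing gives it a fixed configuration. C5 is joined to C6, a benzylic methylene that carries H6, another hydrogen and a phenyl ring. That ring bears fluorine on the carbon ortho to C6.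

The product side holds two separate neutral molecules, neither with a formal charge. One of them, `C[S:8][CH3:3]`, is dimethyl sulfide: H6 passes from C6 to C3, which becomes a methyl group on S8, and S8 is now bonded to two carbons. The other, `Fc1ccccc1[CH:6]=[CH2:5]`, is a fluorostyrene, in which C6-C5 rises to a double bond. C5 is its terminal methylene end, and C6 carries one hydrogen and the fluorinated ring.

One set of geometries, optimised at B3LYP-D3(BJ)/def2-SVP, serves both levels; a reaction energy is the difference between the separate, relaxed molecules of the two sides; the comparison is of electronic energies in the gas phase. From B3LYP-D3(BJ)/def2-SVP to B3LYP-D3(BJ)/def2-TZVP this step's reaction energy goes from -33.2 kcal/mol to -30.8 kcal/mol; that is a shift of +2.4 kcal/mol. In this class, with 50 steps counted, the median shift is +2.0 kcal/mol and eight of ten fall between +0.7 kcal/mol and +2.6 kcal/mol; among those counted, this step lies inside that span. As to a further step of the class, the reaction energy at B3LYP-D3(BJ)/def2-TZVP is estimated as the one at B3LYP-D3(BJ)/def2-SVP plus 2.0 kcal/mol, with a margin of 1.3 kcal/mol, that span's farthest reach from its median; what the margin covers is the shift's spread among the counted steps, not the error of either level. For this step the rule yields -33.2 kcal/mol plus 2.0 kcal/mol, that is -31.2 kcal/mol, against -30.8 kcal/mol at B3LYP-D3(BJ)/def2-TZVP; the two values lie 0.4 kcal/mol apart, inside the margin.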